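The case under discussion is drawn as `c1cc(ccc1OCCCC)[C@@H:6](N(O)C(c1ccccc1)=O)C.C1(=O)[N:9](C(c2ccccc12)=O)[O:5]>>c1cc(ccc1OCCCC)[C:6](N(C(=O)c1ccccc1)O)C.c12ccccc2C([N:9]([OH:5])C1=O)=O`. On the left stands the substrate. Its C6 bears H6, a methyl group, a ring with a butoxy group in the para position, and a nitrogen that carries a hydroxyl group and a benzoyl group. Beside it stands the phthalimide oxyl, in which O5 sits on N9 and N9 lies between two carbonyl groups. On the right, the former H6 is bonded to O5: H6-O5 forms and C6-H6 breaks.

This is a hydrogen atom transfer to the phthalimide N-oxyl radical.

The forecaster had the drawings, the bonds that change, the method and what was asked, but no number. It reasoned that the bond formed at O5 would be fairly strong because the two carbonyl groups on N9 would withdraw electron density. The forecaster argued that the same withdrawal would make the oxyl electrophilic. It thought that the bond at C6 would be weakened by delocalisation of the radical into the ring, donation from the butoxy group and some help from the nitrogen lone pair. The forecaster expected partial positive charge on the benzylic carbon at the transition state, with negative charge on the oxyl. It reasoned that this polar effect should lower the barrier. The two partners might be bound to each other before reaction. The forecaster argued that part of that binding would be given up at the transition state. It concluded that this cost would work against the polar effect. The forecaster pictured a transition state in which C6-H6 would be stretched and H6-O5 would stand above its final length.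

The neural network potential OrbMol v2 gave the energies and coordinates. The potential was fitted to ωB97M-V with def2-TZVPD. Every electronic energy holds a correction from a small network trained on related steps at the potential's target DFT level. The measure is gas-phase electronic energy, from the two partners' complex.

For the height of this step, the calculation arrives at a 19.6 kcal/mol barrier. The blind guess of 11.0 kcal/mol for the barrier turned out 8.6 kcal/mol too low. The step as drawn comes with a -2.5 kcal/mol reaction energy, from start to end of the path, the products staying together as one complex. Just one starting conformer and arrangement of the partners was followed.

At the nitrogen that bears O5, the optimised structures show an N9-O5 separation of 1.25 Å at the start of the path, N9-O5 at 1.32 Å at the saddle point and N9-O5 at 1.36 Å at the end of the path. The carbon-hydrogen bond under attack appears with C6-H6 of length 1.09 Å at the start of the path and C6-H6 at 1.29 Å in the transition structure. The guess of 1.29 Å for C6-H6 was right to the printed digit. The new oxygen-hydrogen bond has H6-O5 of length 0.98 Å at the path's product end and H6-O5 at 1.29 Å at the saddle. The forecast of 1.23 Å for H6-O5 came out 0.06 Å too short. Zero-point energy is left out of the electronic energies, and a hydrogen moves in this step. The drawing leaves out a hydrogen bond from the former H6 to a hydroxyl oxygen, present at the end.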